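Begin with the ring of atoms in which the bonds change, and read it off the reaction as drawn: `COC(=O)C[N+:7](=[CH2:5])[O-:4].FC(F)[C:2]#[CH:3]>>COC(=O)C[N:7]1[CH2:5][CH:3]=[C:2](C(F)F)[O:4]1`. At the saddle point the reacting atoms C5, N7, O4, C2 and C3 form a ring of five atoms. The step drawn here, read from left to right, is a 1,3-dipolar cycloaddition of a nitrone to an alkyne.

So what are you looking at on the left? The nitrone is `[CH2:5]=[N+:7]([O-:4])CC(=O)OC`. Its C5 is a methylene end, double-bonded to N7 and bearing nothing but its two hydrogens. N7 carries the formal plus charge, and O4, bonded to N7, carries the formal minus charge. O4 has no other neighbour. What else stands on N7? A methylene group, and that group bears a methyl ester. You will find the ester group outside the reacting atoms, with one carbon between it and N7.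

The other molecule, `[CH:3]#[C:2]C(F)F`, is a terminal alkyne. C3 bears a hydrogen. C2 bears a difluoromethyl group, and both fluorines stand on the carbon next to C2.

Which atom meets which? C5 meets C3, the carbon with the hydrogen. O4 meets C2, the carbon with the difluoromethyl group. C5-C3 is a new bond, and O4-C2 is a new bond, so two bonds form. C5-N7 drops to a single bond. C3-C2 is drawn triple in the alkyne and double in the product. N7-O4 is drawn single on both sides, and the formal charges on N7 and O4 are gone from the product.

Now walk round the product, `COC(=O)C[N:7]1[CH2:5][CH:3]=[C:2](C(F)F)[O:4]1`. Its ring runs from N7 to C5, from C5 to C3, from C3 to C2, from C2 to O4, and from O4 back to N7. C5 is now a methylene group between N7 and C3. C3 still bears its hydrogen. C2 still bears the difluoromethyl group and now holds O4 as well. N7 still bears the side chain with the ester group, outside the ring.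

How far have the two new bonds come when the path crosses its saddle point, and where does that place this step among its like?

A bond's progress is the share made of its change in Wiberg bond order from end to end of the path; the energies, electronic, in the gas phase, at B3LYP-D3(BJ)/def2-SVP, count from the complex of the two partners. This step's barrier is 11.3 kcal/mol and its reaction energy -48.0 kcal/mol. The saddle point has C5-C3 at 2.20 Å (bond order 0.34) and O4-C2 at 2.15 Å (bond order 0.28). 29%: so far, on the mean, the two forming bonds have come at the saddle point; over 258 steps of the class, computed alike, the median is 31%, and the middle eight tenths run from 28% to 33%: this step lies at the lower edge of that span, within a point of its end. Up to a reaction energy of -43.2 kcal/mol, their median, these steps make up the more downhill half, with saddle points at a median of 29%; the other half at 32%: in this class the bonds have come less far at the saddle points of the more downhill steps; this step is of the more downhill half. Over 167 classes computed alike the classes' saddle points lie at a median of 26% in the most downhill third of the classes, by their median reaction energies (-107.9 kcal/mol to -35.0 kcal/mol), of 39% in the middle third and of 51% in the third at the uphill end (-7.8 kcal/mol to +38.4 kcal/mol); this step's class, at -43.2 kcal/mol, stands in the first third; for related steps textbooks know this direction, the more downhill the earlier the saddle point, as the Hammond postulate. Eight of ten or more of the steps of this step's class keep within 3 points of its median; allow for as much on a next step of the class; less far the more downhill that next step is.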